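`C=C[N:7]=[N+:5]=[N-:8].CC[C:4](C)=[CH2:1]`

The bonds of this reaction change in a ring of five atoms: N7, N5 and N8 of a nitrogen chain, and C1 and C4 of a carbon-carbon double bond. The whole reaction is drawn as `C=C[N:7]=[N+:5]=[N-:8].CC[C:4](C)=[CH2:1]>>C=C[N:7]1[N:5]=[N:8][C@:4](C)(CC)[CH2:1]1`. One molecule, `C=C[N:7]=[N+:5]=[N-:8]`, is vinyl azide: a chain of three nitrogen atoms with a vinyl group on N7. As drawn, N7 and N5 are joined by a double bond, N5 carries a formal positive charge, and the terminal atom N8 carries a formal negative charge. The other molecule, `CC[C:4](C)=[CH2:1]`, is an alkene of five carbon atoms. Its double bond joins C1, a methylene end with two hydrogens, to C4, which carries a methyl group and an ethyl group. The two ends of the nitrogen chain add across this double bond. N7-C1 forms, joining the vinyl-bearing nitrogen to the methylene end, and N8-C4 forms, joining the terminal nitrogen to the carbon with the two alkyl groups. In the same step, N7-N5 drops to a single bond and C1-C4 drops to a single bond. Every atom of both molecules ends up in the product, `C=C[N:7]1[N:5]=[N:8][C@:4](C)(CC)[CH2:1]1`, a triazoline ring that runs N7, N5, N8, C4, C1 and back to N7. N5 and N8 stand in this ring as a double-bonded pair, and the formal charges of the chain are gone. The vinyl group stays on N7, with its carbon-carbon double bond as drawn in the reactant, so N7 now has three neighbours: the vinyl carbon, N5 and C1. C1 is a ring methylene between N7 and C4. The methyl and ethyl groups stay on C4, whose four different neighbours make it a stereocentre, drawn here in one configuration.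

This reaction's class has a card, which rests on 46 reactions of our own computing; each is, as drawn, a 1,3-dipolar cycloaddition of an azide to an alkene, and has a path that joins its two ends; all of them are computed here along the path that bonds the substituted carbon of the alkene to the terminal nitrogen of the azide, and pair an azide with a 1,1-disubstituted alkene. Energies are electronic energies at ωB97M-V/def2-TZVP//B3LYP-D3(BJ)/def2-SVP in the gas phase; a barrier counts from the separated molecules. On the card the middle eight tenths of the barriers run from 15.7 kcal/mol to 22.0 kcal/mol, around a median of 19.2 kcal/mol. With each member left out in turn, the median of the others misses its barrier by 2.5 kcal/mol on the mean and comes within two kcal/mol for 33% of them. For this reaction the estimate, the median of the other members, is 19.2 kcal/mol. Computed for this reaction itself, the barrier is 22.0 kcal/mol. This barrier lies at the upper edge of the span in which eight of ten of the card's barriers lie. The estimate missed by 2.8 kcal/mol, too low; that is about as large as the card's mean error of 2.5 kcal/mol. At the saddle point, for N7-C1 the card's middle eight tenths run from 2.02 Å to 2.18 Å, the card's estimate is 2.12 Å, the calculated length 2.17 Å; for N8-C4 the card's middle eight tenths run from 2.14 Å to 2.28 Å, the card's estimate is 2.19 Å, the calculated length 2.15 Å. The saddle point is early, judged by how far the bond changes have come.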